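`C1CCC([C@@H:8]2[N:7]=[CH:9][CH2:6]2)C1`

C6-C8 is the one bond that breaks, and no new pair of atoms is joined: in the same step N7-C8 rises to a double bond, C6-C9 rises to a double bond, and C9-N7 drops to a single bond. With its labels, the reaction is `C1CCC([C@@H:8]2[N:7]=[CH:9][CH2:6]2)C1>>C1CCC(/[CH:8]=[N:7]/[CH:9]=[CH2:6])C1`.

The reactant `C1=N[C@@H](C2CCCC2)C1` is a four-membered ring of three carbons and one nitrogen, and it bears a cyclopentyl group as its sole substituent. Its labelled form is `C1CCC([C@@H:8]2[N:7]=[CH:9][CH2:6]2)C1`. Going round the ring from the nitrogen, N7 is doubly bonded to C9; C9 carries one hydrogen and is joined to the methylene carbon C6; C6 is joined to C8; and C8, a saturated carbon, is bonded back to N7. N7 carries neither hydrogen nor substituent. C8 holds one hydrogen and the cyclopentyl group, and it is the one stereocentre of the molecule. The substituent therefore stands directly on one end of the breaking bond, while the other end, C6, carries two hydrogens and nothing else.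

The product `C=C/N=C/C1CCCC1`, labelled `C1CCC(/[CH:8]=[N:7]/[CH:9]=[CH2:6])C1`, has lost the four-membered ring and is an open chain in which C8, N7, C9 and C6 are linked in that order. The two carbons that were neighbours in the ring, C6 and C8, are now the two ends of this chain. C8 is an imine carbon that keeps its hydrogen and its cyclopentyl group, and it is no longer a stereocentre. The cyclopentyl ring itself is unchanged as drawn. C9 and C6 make up a vinyl group on the nitrogen, with C6 as its terminal methylene.

46 reactions that we have computed ourselves make up a card of this reaction's class: each, as drawn, a four-electron ring opening of a 1-azetine, each with a path that joins its two ends; all of them are computed here along the path that forms the new carbon-nitrogen double bond in the (E) form, and start from a 1-azetine with a group at position 4, the saturated carbon on nitrogen. A barrier counts from the minimum at the reactant end of the path; all energies are electronic, at ωB97M-V/def2-TZVP//B3LYP-D3(BJ)/def2-SVP in the gas phase. The card's barriers have a median of 30.6 kcal/mol; eight of ten lie between 26.7 kcal/mol and 34.4 kcal/mol. How far such an estimate carries, the members show: left out in turn and given the median of the others, they are missed by 2.3 kcal/mol on the mean; for 59% of them the estimate lies within two kcal/mol. Left out in its turn, this reaction is given 30.6 kcal/mol. Computed for this reaction itself, the barrier is 32.7 kcal/mol. That lies inside the span of the card's middle eight tenths. The estimate is 2.1 kcal/mol too low; this miss is about as large as the card's mean error, 2.3 kcal/mol. At the saddle point, C6-C8 measures 2.06 Å to 2.11 Å in eight of ten of the card's reactions, 2.09 Å by the card's estimate and 2.11 Å in the calculation. Judged by how far the bond changes have come, the transition state is central.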